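The forecaster could see the drawn structures and the list of bonds that change, but it could see no number from the calculation. The reaction as drawn runs `C=[C:4]=[CH:1][CH:9](C)[C:7](C)(C)[CH3:5]>>C[C:7](C)=[CH2:5].C=[CH:4]/[CH:1]=[CH:9]/C`. C4 is the central carbon of the allene, joined to C1 and to a terminal methylene. C1 is joined to C9, which bears one methyl group. C9 is joined to C7, which bears three methyl groups, and one of these is C5. H5 is one of the hydrogens on C5. In this step the C4-H5 bond forms, while the C5-H5 and C7-C9 bonds break. C7-C5 rises to a double bond, C9-C1 rises to a double bond and C1-C4 drops to a single bond. The six atoms C4, C1, C9, C7, C5 and H5 make up the ring of the transition state, and one molecule goes to two.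

The forecaster pictured the step as a retro-ene fragmentation. The forecaster judged the central carbon of the allene an unusually willing acceptor of hydrogen. It reasoned that turning the two double bonds of the allene into a conjugated diene should be strongly favourable. It expected the break at the quaternary carbon C7 to help as well, and it expected the two methyl groups on the new double bond to help too. These features should bring the barrier down from that of a plain hydrocarbon case. The forecaster argued that two strong single bonds would still have to break in one pericyclic move, and it reasoned that this would hold the barrier up. The forecaster assumed that the bond changes would run fairly evenly. It expected C5-H5 to be clearly stretched and C7-C9 to be stretched but not severed. It concluded that the transition state would sit in the middle of the path.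

Now the calculation. The path runs in one stage. H5 begins on C5, with C5-H5 at 1.10 Å at the reactant end of the path, and the optimised saddle point has C5-H5 at 1.36 Å at the transition state. The forecast of 1.40 Å for C5-H5 was 0.04 Å too long, which counts as a hit. On the receiving side, the computed structure has C4-H5 at 1.36 Å, and the new bond ends with C4-H5 at 1.10 Å at the product end of the path. C4-H5 at the transition state, 1.36 Å, and C5-H5, 1.36 Å, are about the same. The carbon-carbon bond that breaks has C7-C9 at 1.57 Å at the reactant end of the path and C7-C9 at 2.22 Å at the transition state. The forecast of 2.18 Å for C7-C9 was 0.04 Å too short, which counts as a hit.

The bond orders are of Wiberg's kind, in the IAO basis and the charges are IAO charges, at B3LYP-D3(BJ)/def2-SVP. Among the charges, the carbon taking the hydrogen carries C4 with a charge of 0.02 e at the reactant end of the path and C4 with a charge of -0.07 e at the transition state. The moving atom appears as H5 with a charge of 0.13 e at the reactant end of the path and H5 with a charge of 0.15 e at the transition state. Around the moving hydrogen the saddle point has a C4-H5 bond order of 0.44 and a C5-H5 bond order of 0.48. C5-H5 and C4-H5 are about equally far along at the transition state. The carbon-carbon bond that breaks shows a C7-C9 bond order of 0.40 at the transition state, and the bond order of C7-C9 at the transition state, 0.40, is smaller than that of C5-H5, 0.48. The remaining three bonds of the ring show a C7-C5 bond order of 1.35 at the transition state, a C9-C1 bond order of 1.45 and a C1-C4 bond order of 1.37. How far has each bond come? C4-H5 stands at 47% of its change in bond order, and C5-H5 stands at 51% of its change in bond order. C7-C9 stands at 58% of its change in bond order. On average the three forming and breaking bonds stand at 52% of their change in bond order, with a synchronicity of 0.94 at the transition state. The blind forecast that the transition state would be central holds: the transition state is central.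

That leaves the energy. Energies are given in electronic energy at ωB97M-V/def2-TZVP//B3LYP-D3(BJ)/def2-SVP in the gas phase, unless something else is named, and a barrier is counted from the minimum at the reactant end of the path. The fragmentation comes with a 6.1 kcal/mol reaction energy in electronic energy between the minima at the two ends of the path at ωB97M-V/def2-TZVP//B3LYP-D3(BJ)/def2-SVP in the gas phase. The climb to the saddle point comes out as a barrier in electronic energy above the minimum at the reactant end of the path at ωB97M-V/def2-TZVP//B3LYP-D3(BJ)/def2-SVP in the gas phase that comes to 59.4 kcal/mol. The blind forecast of 37.0 kcal/mol for the barrier in electronic energy above the minimum at the reactant end of the path at ωB97M-V/def2-TZVP//B3LYP-D3(BJ)/def2-SVP in the gas phase was 22.4 kcal/mol too low.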